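`C[C@:7]1([CH:8]=O)[CH:3]=[CH:6][CH:2]=[C:9]1c1ccc(C(F)(F)F)cc1`

Look at the bonds that have to be made and broken, among C8, C7 and C3, in this reaction: `C[C@:7]1([CH:8]=O)[CH:3]=[CH:6][CH:2]=[C:9]1c1ccc(C(F)(F)F)cc1>>C[C:7]1=[C:9](c2ccc(C(F)(F)F)cc2)[CH:2]=[CH:6][C@@H:3]1[CH:8]=O`. The step drawn here, read from left to right, is a [1,5]-sigmatropic shift of an acyl group around a cyclopentadiene ring.

What do you have on the left? A five-membered carbon ring, and you can walk round it: C7, C3, C6, C2, C9, and back to C7. Four of these carbons form the diene part, with double bonds C3-C6 and C2-C9 and the single bond C6-C2 between them. The fifth, C7, is the saturated ring carbon and a stereocentre. It holds four carbon neighbours: C3 and C9 in the ring, a methyl group, and the formyl carbon C8. Where is the aryl group? On C9, a ring neighbour of C7: it is a phenyl ring with a trifluoromethyl group para to the point of attachment. C3, the other ring neighbour of C7, carries one hydrogen, and so do C6 and C2.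

What has to happen? C8-C7 breaks and C8-C3 forms, and that takes the formyl group from C7 to C3. C8 keeps its hydrogen and its double bond to oxygen. Now the double bonds of the ring have to be redrawn. C3-C6 drops to a single bond. C6-C2 rises to a double bond. C2-C9 drops to a single bond. C7-C9 rises to a double bond.

What is new on the right? C3 is now the saturated ring carbon and the stereocentre, bearing its hydrogen and the formyl group, while C7 bears its methyl group and is doubly bonded to C9, the carbon with the aryl group.

Electronic energies in the gas phase, barriers from the reactant at its lowest located minimum; both levels on geometries from B3LYP-D3(BJ)/def2-SVP. 16.1 kcal/mol at B3LYP-D3(BJ)/def2-SVP, 16.0 kcal/mol at ωB97M-V/def2-TZVP: this step's barrier moves by -0.1 kcal/mol between the two. Among the 60 steps of its class computed alike the median move is +2.2 kcal/mol; between 0.0 kcal/mol and +3.2 kcal/mol lie eight of ten: this step lies under the lower end of that span. In eight of ten or more of these steps the class's median, added to the barrier at B3LYP-D3(BJ)/def2-SVP, gave the barrier at ωB97M-V/def2-TZVP to within 2.2 kcal/mol: on a next step of the class computed alike allow for that much. For this step the sum is 18.3 kcal/mol and the barrier at ωB97M-V/def2-TZVP 16.0 kcal/mol: 2.3 kcal/mol apart, outside the allowance.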